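The question is how high the barrier of this step comes out and how that number moves with the level of theory. In the drawing `C[C:1]([O:8][C@@H:4](C(F)F)[CH:2]=[CH2:3])=[NH:7]>>C[C:1](=[O:8])[NH:7][CH2:3]/[CH:2]=[CH:4]\C(F)F`, C4 carries the difluoromethyl group and O8, C2 and C3 make up the vinyl end beside it, and C1 carries a methyl group between O8 and N7. The new bond N7-C3 forms and O8-C4 breaks. C1-O8 rises to a double bond and N7-C1 drops to a single bond. At the other end of the ring, C4-C2 rises to a double bond and C2-C3 drops to a single bond. As drawn, from left to right, this step is a [3,3]-sigmatropic rearrangement of an allylic imidate to an amide (the Overman type). At the saddle point the reacting atoms form a ring of six atoms, and that ring is a chair.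

From these structures the forecaster reasoned that C4 would carry some cationic character at the saddle point. It thought the difluoromethyl group would disfavour that charge and push the barrier up. It also argued that the cis alkene would need that group pseudoaxial in the chair at a further cost. For the reaction energy, the forecaster reasoned that trading the imidate for the amide would be strongly downhill. It expected the move of the alkene to an internal position to add a little stabilisation, and it expected the cis geometry and the difluoromethyl group to offset part of that.

The climb itself needs a stated convention. Unless something else is named, an energy here is an electronic energy at ωB97M-V/def2-TZVP on geometries from B3LYP-D3(BJ)/def2-SVP in the gas phase and a barrier is counted from the reactant at its lowest located minimum. On that footing the calculation arrives at a barrier that comes to 43.2 kcal/mol above the reactant at its lowest located minimum, in electronic energy at ωB97M-V/def2-TZVP//B3LYP-D3(BJ)/def2-SVP in the gas phase. The blind forecast of 32.0 kcal/mol for the barrier in electronic energy above the reactant at its lowest located minimum at ωB97M-V/def2-TZVP//B3LYP-D3(BJ)/def2-SVP in the gas phase was 11.2 kcal/mol too low.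

The same geometries can be carried over to other levels. With the saddle point and the minima on both sides kept as optimised at B3LYP-D3(BJ)/def2-SVP, the barrier in electronic energy above the reactant at its lowest located minimum in the gas phase comes to 36.4 kcal/mol at B3LYP-D3(BJ)/def2-SVP, 37.9 kcal/mol at B3LYP/6-31G(d), 42.2 kcal/mol at ωB97X-D/def2-SVP and 43.2 kcal/mol at ωB97M-V/def2-TZVP. Each shift can also be read singly against the level of the geometries. From B3LYP-D3(BJ)/def2-SVP to B3LYP/6-31G(d)//B3LYP-D3(BJ)/def2-SVP the barrier, counted from the reactant at its lowest located minimum, rises by 1.5 kcal/mol; both barriers are in electronic energy in the gas phase. Likewise, from B3LYP-D3(BJ)/def2-SVP to ωB97X-D/def2-SVP//B3LYP-D3(BJ)/def2-SVP the barrier, counted from the reactant at its lowest located minimum, rises by 5.8 kcal/mol; both barriers are in electronic energy in the gas phase.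

What remains is where the step leads. The path closes with a reaction energy of -23.2 kcal/mol between the minima at the two ends of the path, in electronic energy at ωB97M-V/def2-TZVP//B3LYP-D3(BJ)/def2-SVP in the gas phase. The same path shows a reaction energy of -25.8 kcal/mol between the minima at the two ends of the path, in electronic energy at B3LYP-D3(BJ)/def2-SVP in the gas phase. The step also has a reaction energy of -15.1 kcal/mol between the reactant and the product, each at its lowest located minimum, in electronic energy at ωB97M-V/def2-TZVP//B3LYP-D3(BJ)/def2-SVP in the gas phase. The blind forecast of -17.0 kcal/mol for the reaction energy in electronic energy between the reactant and the product, each at its lowest located minimum at ωB97M-V/def2-TZVP//B3LYP-D3(BJ)/def2-SVP in the gas phase was 1.9 kcal/mol too low, which counts as a hit.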